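A: Start with the ring as drawn, `C[C:9]1(C)[O:6][O:4][NH:1][CH2:5]1`. It has five members. C9 carries two methyl groups and sits between O6 and C5. O6 is joined to O4, O4 to N1, and N1, which bears a hydrogen, is joined to the methylene carbon C5.

B: And what has to happen to reach `C[C:9](C)=[O+:6][O-:4]` and `[NH:1]=[CH2:5]`?

A: N1-O4 breaks and C9-C5 breaks. C5-N1 rises to a double bond, and C9-O6 rises to a double bond. O6 and O4 stay joined, and in the product they are drawn with a positive and a negative formal charge.

B: What would one expect from the structures alone?

A: The forecaster reasoned that the reverse process trades a high-energy dipole for two single bonds in a saturated ring. It reasoned that the fragmentation should therefore cost a great deal of energy. The saddle point was expected to lie late and to look like the separated fragments. The forecaster thought the reverse ring closure would have only a small barrier of its own, so the forward barrier should lie just over the energy of reaction.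

B: And the two breaking bonds?

A: The forecaster judged the nitrogen-oxygen bond to be the weak one and the carbon-carbon bond to be an ordinary one. It expected the nitrogen-oxygen bond to stretch ahead of the carbon-carbon bond. It also expected one transition state with no intermediate, so that the path would run as a single stage.

B: Then walk the path. Conventions, please.

A: On energies: unless something else is named, an energy here is an electronic energy at B3LYP-D3(BJ)/def2-SVP in the gas phase, and a barrier is counted from the minimum at the reactant end of the path. On the bonding measures, bond orders are Wiberg bond orders in the IAO basis and charges are IAO charges.

B: Where do the ring atoms stand at the start of the stretch?

A: Look at the two bonds that are going to break: at 1% of the stretch of the path in which the bonds change the electronic energy at B3LYP-D3(BJ)/def2-SVP in the gas phase is 8.2 kcal/mol above the minimum at the reactant end of the path, with N1-O4 at 1.46 Å (bond order 0.96), C9-C5 at 1.55 Å (0.95).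

B: Next I want to know where each bond passes the middle of its change.

A: N1-O4 reaches half of its change at 50% of the stretch of the path in which the bonds change. C9-C5 reaches half of its change at 60% of that stretch.

B: Does that give a sequence?

A: Concerning sequence, the blind forecast that N1-O4 would change before C9-C5 along the path has the numbers leaning in its favour: they put N1-O4 ahead, though not by enough on every measure for a firm call.

B: Where is the top of the climb?

A: In the calculation the transition state lies at 64% of the stretch of the path in which the bonds change. The blind forecast that the transition state would be late holds: judged by how far the bond changes have come, the transition state is late.

B: How high is it?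

A: The path's own level yields a barrier of 40.2 kcal/mol in electronic energy above the minimum at the reactant end of the path at B3LYP-D3(BJ)/def2-SVP in the gas phase. A single-point energy on the same geometries comes out as a barrier of 46.8 kcal/mol in electronic energy above the minimum at the reactant end of the path at ωB97M-V/def2-TZVP//B3LYP-D3(BJ)/def2-SVP in the gas phase.

B: And against the number given beforehand?

A: For the height, the blind forecast of 42.0 kcal/mol for the barrier in electronic energy above the minimum at the reactant end of the path at B3LYP-D3(BJ)/def2-SVP in the gas phase lies 1.8 kcal/mol over the calculated value and counts as a hit.

B: Is there any stop on the way?

A: As to the shape of the path: the blind forecast that the path would run in one stage holds: the path runs in one stage.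

B: Finish at the product end. What do the two fragments look like there?

A: Check the separations across the former ring: at 100% of the stretch of the path in which the bonds change the electronic energy at B3LYP-D3(BJ)/def2-SVP in the gas phase is 32.3 kcal/mol above the minimum at the reactant end of the path, with N1-O4 at 2.54 Å (bond order 0.07), C9-C5 at 2.62 Å (0.06).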